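The bonds to be made and broken can be read off the reaction as drawn: `FC(F)[C:3]#[N+:7][S-:6].C[C:9](C)=[CH:8]c1ccco1>>C[C:9]1(C)[C:3](C(F)F)=[N:7][S:6][C@H:8]1c1ccco1`. As drawn, from left to right, this step is a 1,3-dipolar cycloaddition of a nitrile sulfide to an alkene. Two bonds have to be made, C3-C9 and S6-C8. None has to be broken outright. Two multiple bonds each give up one link: C3-N7 goes from a triple bond to a double bond, and C9-C8 drops to a single bond.

The nitrile sulfide brings a chain of three reacting atoms, C3, N7 and S6. C3 carries a difluoromethyl group and is triply bonded to N7. N7 bears the formal positive charge, and S6, at the end of the chain, bears the formal negative charge. The other partner is an alkene with three substituents on its double bond. Its C9 end carries two methyl groups and no hydrogen. Its C8 end carries one hydrogen and a furan ring, joined through the ring carbon next to the ring oxygen. None of the furan ring's own bonds changes in the drawing.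

The pairing as drawn joins the carbon end of the chain to the dimethyl-substituted carbon, C3 to C9, and the sulfur end to the furan-bearing carbon, S6 to C8. The product holds a new five-membered ring of C3, N7, S6, C8 and C9, and the formal charges are gone. C9 is now a quaternary carbon, and C8 is a stereocentre bearing sulfur, hydrogen and the furan ring.

Electronic energies in the gas phase, barriers from the complex of the two partners; both levels on geometries from B3LYP-D3(BJ)/def2-SVP. From the separated molecules this step's barrier at B3LYP/def2-SVP reads 11.7 kcal/mol; they first bind to a complex 2.1 kcal/mol below them, and from that complex the barriers here are counted. The depth of the complex is no sharp number here: in a double-zeta basis close partners borrow each other's basis functions, and that lowers both the complex and the transition state by a few kcal/mol against the separated molecules. At B3LYP/def2-SVP this step's barrier is 13.8 kcal/mol, at B3LYP-D3(BJ)/def2-SVP 11.4 kcal/mol: a move by -2.4 kcal/mol. Its class, 667 steps computed alike, has a median of -2.7 kcal/mol for that change, with eight of ten from -3.8 kcal/mol to -1.2 kcal/mol: this step lies inside that span. The barrier at B3LYP/def2-SVP with the class's median added came within 1.5 kcal/mol of the barrier at B3LYP-D3(BJ)/def2-SVP in eight of ten or more of these steps: allow for as much on a next step of the class. For this step too the sum came within the allowance: 11.1 kcal/mol, 0.3 kcal/mol from its barrier at B3LYP-D3(BJ)/def2-SVP; taken as it is, the barrier at B3LYP/def2-SVP misses that at B3LYP-D3(BJ)/def2-SVP by 2.4 kcal/mol; this step is itself among the 667 steps counted.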